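The path starts at its reactant end, before any bond has started to change. The step as drawn is `COC[C@@H:4]1[CH:7]=[CH:8][CH2:6][S:3]1(=O)=O>>COC/[CH:4]=[CH:7]/[CH:8]=[CH2:6].O=[S:3]=O`. As drawn, from left to right, this step is a cheletropic loss of sulfur dioxide from a 3-sulfolene to a diene. The reactant is `COC[C@@H:4]1[CH:7]=[CH:8][CH2:6][S:3]1(=O)=O`, one neutral molecule with a ring of five atoms, which run S3, C4, C7, C8, C6 and back to S3. The sulfur atom S3 carries two oxygen atoms, each drawn with a double bond, and is joined by single bonds to the ring carbons C4 and C6. Between these two carbons lie C7 and C8, which share the one carbon-carbon double bond of the ring.

The two carbons bound to sulfur are not alike as drawn. C4 is a stereocentre: it bears one hydrogen and a methoxymethyl group, whose methylene carbon is attached directly to C4 and whose ether oxygen stands one atom away from C4. C6 is a plain ring methylene with two hydrogens and no substituent. C7 and C8 each bear one hydrogen, and C7 is the alkene carbon next to the substituted end.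

The right-hand side holds two neutral molecules, `COC/[CH:4]=[CH:7]/[CH:8]=[CH2:6]` and `O=[S:3]=O`. Reading the change from the reactant to these structures, C4-S3 breaks and C6-S3 breaks, and the sulfur atom departs with both of its oxygen atoms. The four carbons C4, C7, C8 and C6 stay linked in the same sequence, now as an open chain. Along that chain, C4-C7 rises to a double bond, C8-C6 rises to a double bond, and C7-C8 drops to a single bond. The methoxymethyl group stays on C4 and ends up on one terminus of the diene, while C6 becomes the unsubstituted methylene terminus. C4 is no longer a stereocentre in the product; the double bond between C4 and C7 is drawn with the methoxymethyl group and C8 on opposite sides. The question for this step is how far the two carbon-sulfur bonds have come at the saddle point of the path.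

How far a bond has come means the share that it has made of its change in Wiberg bond order between the path's two ends; energies are electronic, at B3LYP-D3(BJ)/def2-SVP, in the gas phase, counted from the minimum at the reactant end of the path. The step has a barrier of 19.9 kcal/mol and a reaction energy of -1.5 kcal/mol. The saddle point has C4-S3 at 2.31 Å (bond order 0.33) and C6-S3 at 2.34 Å (bond order 0.34). There the two breaking bonds have come 54% of their way on the mean; in its class, 408 steps computed alike, the median is 54% and eight of ten lie between 50% and 58%: this step lies inside that span. Of these steps the half with a reaction energy of +1.1 kcal/mol or under has its saddle points at a median of 54%, the other half at 55%: within a point of each other: in this class the two halves do not part; this step is of the half with the lower reaction energies. Its class beside two others computed alike, in the order of their median reaction energies; each gives that median and the median of how far the bonds have come at the saddle points: 57 steps of the kind a 1,3-dipolar cycloaddition of an azomethine imine to an alkyne: -58.7 kcal/mol, 24%; 43 steps of the kind a retro-Diels-Alder loss of an alkene from a bicyclooctadiene to an arene: -10.3 kcal/mol, 50%; this step's own class, 408 steps: +1.1 kcal/mol, 54%. In this step's class the bonds have come within 4 points of the class's median in eight of ten or more of the steps: so much to allow for on a next step of the class. With the geometries unchanged, a better level, ωB97M-V/def2-TZVP, gives this step a barrier of 32.7 kcal/mol. For steps of this kind ωB97M-V/def2-TZVP puts the reaction energy about 13 kcal/mol higher than B3LYP-D3(BJ)/def2-SVP does, which would make it about +12 kcal/mol for this step. In electronic energy the step is therefore uphill, not downhill. At ωB97M-V/def2-TZVP the median reaction energy for this step's class would be about +14 kcal/mol in place of +1.1 kcal/mol.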